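The problem as it is set concerns the rearrangement `C([C:3]#[CH:9])[CH2:8][NH:1][CH:4]=[O:7]>>[H]/[N:1]=[CH:4]\[O:7][CH:9]=[C:3]1C[CH2:8]1`, in which one molecule gives one molecule. Energies are given in enthalpy at ωB97X-D3/def2-TZVP in the gas phase, unless something else is named, and a barrier is counted from the reactant as the data set optimised it. The energies at ωB97X-D3/def2-TZVP are those of the data set of Grambow, Pattanaik and Green; the set checked that the motion of the imaginary mode fits the bonds that change and reports no path followed down from the saddle point; bond orders, charges and any energy named at B3LYP-D3(BJ)/def2-SVP are ours, on the data set's geometries. What is the height of the barrier, and what are the lengths of C8-C3, O7-C9 and N1-C8 at the transition state?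

The solution begins with the drawn structures. The reactant `[CH:9]#[C:3]C[CH2:8][NH:1][CH:4]=[O:7]` carries a formamide group at one terminus of a four-carbon chain and a terminal alkyne at the other. In the product `[H]/[N:1]=[CH:4]\[O:7][CH:9]=[C:3]1C[CH2:8]1` the oxygen O7 is bonded to the former alkyne terminus C9, and the methylene carbon C8 is bonded to the internal alkyne carbon C3. Two bonds form, C8-C3 and O7-C9, and one bond, N1-C8, breaks. The new bond C8-C3 closes a three-membered carbon ring. Around these three changes, C4-N1 rises to a double bond, O7-C4 drops to a single bond, and the triple bond C3-C9 is drawn as a double bond in the product. The reacting atoms N1, C4, O7, C9, C3 and C8 form a ring of six atoms at the saddle point.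

How high is the barrier? The forecaster reasoned that cutting a saturated carbon-nitrogen single bond in a neutral amide should be costly. It thought the amide nitrogen a poor leaving group and the methylene carbon unactivated. The forecaster argued that the linear alkyne would have to bend sharply and that closing a three-membered ring should add to the cost. It reasoned further that the neutral formamide oxygen should be a weak nucleophile and that an ordered, charge-separated saddle point would result. From all this the forecaster expected a barrier above ordinary pericyclic values. The calculation gives a barrier of 100.7 kcal/mol in enthalpy at ωB97X-D3/def2-TZVP in the gas phase (above the reactant as the data set optimised it). On that quantity, the blind forecast of 62.0 kcal/mol for the barrier in enthalpy at ωB97X-D3/def2-TZVP in the gas phase (above the reactant as the data set optimised it) came out 38.7 kcal/mol too low. The two sides of the reaction are separated by a reaction energy of 21.2 kcal/mol in enthalpy at ωB97X-D3/def2-TZVP in the gas phase (between the two sides as the data set optimised them). For the back reaction the calculation gives a reverse barrier of 79.5 kcal/mol in enthalpy at ωB97X-D3/def2-TZVP in the gas phase (above the product as the data set optimised it).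

How long are the changing bonds at the saddle point? The forecaster expected the ring-closing carbon-carbon contact to be long and only partly made, since it thought this bond would depend on the lengthening of the carbon-nitrogen bond. The forecaster held that the oxygen attack should initiate the electron flow, so it expected the oxygen-carbon contact to be the tighter one. The calculated saddle point has lengths of 2.00 Å for C8-C3 and 2.02 Å for O7-C9 and 2.29 Å for N1-C8 at the transition state. For the ring-closing bond, the forecast of 2.15 Å for C8-C3 came out 0.15 Å too long, which counts as a hit. For the bond from oxygen, the forecast of 1.95 Å for O7-C9 came out 0.07 Å too short, which counts as a hit. As reference lengths the calculation gives N1-C8 measuring 1.45 Å in the reactant as the data set optimised it, and on the other side C8-C3 measuring 1.46 Å in the product as the data set optimised it with O7-C9 measuring 1.38 Å.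

How far has each bond come? Here by bond order is meant the Wiberg bond order in the IAO basis, by charge the IAO charge, at B3LYP-D3(BJ)/def2-SVP on the data set's geometries. On the breaking bond, N1-C8 has made 66% of its change in bond order at the transition state. On the two forming bonds, C8-C3 has made 40% of its change in bond order, and O7-C9 has made 31% of its change in bond order. Two comparisons are settled by the calculation: at the transition state, N1-C8 is further along than C8-C3, and at the transition state, N1-C8 is further along than O7-C9. The forecaster's guess that the oxygen attack would initiate the electron flow therefore did not hold. As to the charge on nitrogen, the calculation gives -0.33 e on N1 in the reactant as the data set optimised it and -0.48 e on N1 at the transition state. As an overall measure, on average the three forming and breaking bonds stand at 46% of their change in bond order, and the transition state is central.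

Answer: a barrier of 100.7 kcal/mol in enthalpy at ωB97X-D3/def2-TZVP in the gas phase (above the reactant as the data set optimised it); C8-C3 at 2.00 Å and O7-C9 at 2.02 Å and N1-C8 at 2.29 Å at the transition state.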